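For the step `c1coc(C[C:1]#[CH:3])n1.C[S:4][OH:2]>>C[S@@:4]([C:1](Cc1ncco1)=[CH2:3])=[O:2]`, how high is the barrier, and how far does that number differ from level to level?

Two bonds have to be made, C3-H2 and C1-S4, and one has to be broken, O2-H2. H2 starts on the oxygen of the sulfenic acid and ends on the terminal carbon C3. S4, which carries a methyl group on both sides, ends bonded to the inner alkyne carbon C1. C1 also carries a methylene group leading to a ring. That ring has five atoms, among them one oxygen and one nitrogen, and it is drawn alike on both sides. C3-C1 is drawn triple on the left and double on the right, and O2 stays on S4 as the oxygen of the sulfoxide, with O2-S4 going from single to double. As drawn, from left to right, this step is a syn addition of a sulfenic acid to an alkyne over five centres, giving the vinyl sulfoxide.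

The saddle point of this step and the minima on both sides were optimised at B3LYP-D3(BJ)/def2-SVP, and each other level below is a single point on those structures. Two questions are open. How high does the saddle point stand at the level of the geometry, and how much energy separates the two sides? How far do these numbers differ at the other levels?

The level is B3LYP-D3(BJ)/def2-SVP in the gas phase, the energies are given in electronic energy and a barrier is counted from the separated molecules, unless something else is named. For the saddle point the calculation finds a 3.9 kcal/mol barrier at B3LYP-D3(BJ)/def2-SVP in the gas phase, in electronic energy, above the separated molecules. The step as a whole carries a reaction energy of -29.3 kcal/mol at B3LYP-D3(BJ)/def2-SVP in the gas phase, in electronic energy, between the separate, relaxed molecules of the two sides.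

The structures stay as they are from here on, and only the method behind the energy changes. A second functional with the same basis set comes next. In electronic energy in the gas phase, the change from B3LYP-D3(BJ)/def2-SVP to PBE0-D3(BJ)/def2-SVP//B3LYP-D3(BJ)/def2-SVP lowers the barrier, counted from the separated molecules, by 2.3 kcal/mol. For the step as a whole there is a reaction energy of -33.4 kcal/mol at PBE0-D3(BJ)/def2-SVP//B3LYP-D3(BJ)/def2-SVP in the gas phase, in electronic energy, between the separate, relaxed molecules of the two sides. The saddle point now comes out with a 1.6 kcal/mol barrier at PBE0-D3(BJ)/def2-SVP//B3LYP-D3(BJ)/def2-SVP in the gas phase, in electronic energy, above the separated molecules. A second starting point gives an 11.0 kcal/mol barrier at PBE0-D3(BJ)/def2-SVP//B3LYP-D3(BJ)/def2-SVP in the gas phase, in electronic energy, above the complex of the two partners. One caution: in a basis of this size each partner borrows the other's basis functions once the two are close, which lowers the complex and the transition state by a few kcal/mol against the separated molecules (basis-set superposition).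

Three further levels share one functional and differ in basis set. They come here one basis set after another. The first of the three yields a 9.0 kcal/mol barrier at ωB97X-D/def2-SVP//B3LYP-D3(BJ)/def2-SVP in the gas phase, in electronic energy, above the separated molecules, with a reaction energy of -27.9 kcal/mol at ωB97X-D/def2-SVP//B3LYP-D3(BJ)/def2-SVP in the gas phase, in electronic energy, between the separate, relaxed molecules of the two sides. In electronic energy in the gas phase, the change from B3LYP-D3(BJ)/def2-SVP to ωB97X-D/def2-SVP//B3LYP-D3(BJ)/def2-SVP raises the barrier, counted from the separated molecules, by 5.1 kcal/mol. The second yields a 10.4 kcal/mol barrier at ωB97X-D/def2-TZVP//B3LYP-D3(BJ)/def2-SVP in the gas phase, in electronic energy, above the separated molecules, with a reaction energy of -34.4 kcal/mol at ωB97X-D/def2-TZVP//B3LYP-D3(BJ)/def2-SVP in the gas phase, in electronic energy, between the separate, relaxed molecules of the two sides. In electronic energy in the gas phase, the change from B3LYP-D3(BJ)/def2-SVP to ωB97X-D/def2-TZVP//B3LYP-D3(BJ)/def2-SVP raises the barrier, counted from the separated molecules, by 6.5 kcal/mol. The third yields a 12.6 kcal/mol barrier at ωB97X-D/6-311+G(d,p)//B3LYP-D3(BJ)/def2-SVP in the gas phase, in electronic energy, above the separated molecules, with a reaction energy of -26.1 kcal/mol at ωB97X-D/6-311+G(d,p)//B3LYP-D3(BJ)/def2-SVP in the gas phase, in electronic energy, between the separate, relaxed molecules of the two sides. In electronic energy in the gas phase, the change from B3LYP-D3(BJ)/def2-SVP to ωB97X-D/6-311+G(d,p)//B3LYP-D3(BJ)/def2-SVP raises the barrier, counted from the separated molecules, by 8.7 kcal/mol.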